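`CO[C:4]([C:2](C)=[CH2:3])=[CH2:5].[CH2:7]=[O:8]>>CO[C:4]1=[C:2](C)[CH2:3][O:8][CH2:7][CH2:5]1`

`CC[C:4]([C:2](C)=[CH2:3])=[CH2:5].[CH2:7]=[O:8]>>CC[C:4]1=[C:2](C)[CH2:3][O:8][CH2:7][CH2:5]1`

One class holds both reactions shown: taken from left to right as drawn, either one is a hetero-Diels-Alder reaction of a diene with a heterodienophile.

The single change between the two reactions is the group on C4: the methoxy member carries a methoxy group there, the ethyl member an ethyl group. On the left-hand side of each stand two molecules: a diene with C3 and C5 as its methylene ends, and formaldehyde, with the atoms C7 and O8. The right-hand side of each is one molecule, a six-membered ring with one oxygen among its ring atoms. In both members the right-hand side has two bonds that the left-hand side lacks, C5-C7 and C3-O8. C7-O8, C5-C4 and C2-C3 each drop to a single bond, and C4-C2 rises to a double bond. On both sides the changed group sits directly on C4, an atom whose bonds change; on the right-hand side, C4 is a ring atom bonded to C5 and doubly bonded to C2.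

Right-hand side less left-hand side, taken between the separate, relaxed molecules of the two sides: that is either member's reaction energy; the four numbers rest on the structures optimised at B3LYP-D3(BJ)/def2-SVP; lower means further towards the negative; at 1.0 kcal/mol or less apart, two reaction energies are too close to call; the reaction energies compared are electronic ones, for the gas phase. The reaction energies at B3LYP-D3(BJ)/def2-SVP are -29.4 kcal/mol (the methoxy member) and -33.2 kcal/mol (the ethyl member): the ethyl member is lower in reaction energy by 3.8 kcal/mol. At ωB97M-V/def2-TZVP, -28.8 kcal/mol is computed as the reaction energy of the methoxy member, -32.4 kcal/mol as that of the ethyl member: a difference of 3.6 kcal/mol, and the ethyl member lies lower. The ethyl member's reaction energy less the methoxy member's equals the energy of an exchange on paper, in which the ethyl member's reaction runs forwards and the methoxy member's backwards. The step from B3LYP-D3(BJ)/def2-SVP to ωB97M-V/def2-TZVP changes the reaction energy of the methoxy member by +0.6 kcal/mol and that of the ethyl member by +0.8 kcal/mol; that takes the difference from -3.8 kcal/mol to -3.6 kcal/mol: a change of 0.2 kcal/mol. For this class the count runs over 1,499 pairs, which draw on 1,358 reactions: by size, reaction energies shift by 1.3 kcal/mol in the median and differences change by 0.5 kcal/mol; eight in ten differences change by no more than 1.3 kcal/mol; a lower member is named at B3LYP-D3(BJ)/def2-SVP in 1,075 pairs; at ωB97M-V/def2-TZVP that member stays lower in 960, gives way in 2, and the call is too close in 113; this pair was itself counted for the class. In the case of one more pair from this class, the difference at ωB97M-V/def2-TZVP can be put equal to the one at B3LYP-D3(BJ)/def2-SVP, a rule that is off by 1.3 kcal/mol or less eight times out of ten; the lower member stays the lower in 960 of 1,075 pairs that can be ranked; one reaction energy alone shifts by 1.3 kcal/mol in the median, at least double the 0.5 kcal/mol of a difference; the counts compare one setting with the other and give no verdict on either level. The rule, applied to this pair, misses by 0.2 kcal/mol, within the 1.3 kcal/mol allowed; and the ethyl member keeps the lower reaction energy from B3LYP-D3(BJ)/def2-SVP to ωB97M-V/def2-TZVP.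

How often such an estimate holds was counted on some computed cases of the class; for further cases it may hold less often.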